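`Fc1cc(F)cc([C:4]2=[CH:2][CH2:11][CH:7]=[CH:5][CH2:6]2)c1`

I read a substrate like this the way I read any other: find the substituent, then find the hydrogens that have to move. The central ring has six carbons and carries one substituent, a difluorophenyl group. That group sits on C4, a vinyl carbon double-bonded to C2. Right next to C4 stands C6, a ring methylene that carries H6. Across the ring from C6 stands C11, the second ring methylene, which carries H11. C11 has no substituent beside it: its neighbours are C2 and C7, two plain vinyl carbons. The other double bond runs between C5 and C7, and C5 is bonded to C6. Each methylene therefore sits between two vinyl carbons. The two fluorines are on the outer ring.

The step as drawn runs `Fc1cc(F)cc([C:4]2=[CH:2][CH2:11][CH:7]=[CH:5][CH2:6]2)c1>>Fc1cc(F)cc(-[c:4]2[cH:2][cH:11][cH:7][cH:5][cH:6]2)c1.[H][H]`. The step drawn here, read from left to right, is a loss of dihydrogen from a cyclohexa-1,4-diene to an arene. H11-C11 and C6-H6 break, and H11-H6 forms. Both ring methylenes give up a hydrogen, and the two hydrogens leave as one molecule.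

The forecaster pictured a single cyclic motion of six electrons. It reasoned that the two hydrogen departures should be coupled in that motion. The forecaster argued that two strong carbon-hydrogen bonds would have to be stretched before the new hydrogen-hydrogen bond could pay anything back. It expected the gain from the delocalized ring to come mostly behind the transition state. That cost was expected to set the barrier.

The forecaster reasoned that the difluorophenyl group would be conjugated with the developing ring. It mistakenly thought that C6 should carry any radical or partial charge character better than C11, because C6 stands next to the substituted C4; in fact a radical or charge can spread into the difluorophenyl group from C11, through C2 and C4, but not from C6. It expected C6-H6 to change before H11-H6. The forecaster judged that bond breaking and bond making would be coupled, and it expected a central transition state. The path should run in one stage, and it should hold no intermediate.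

Now for the calculation. The level is B3LYP-D3(BJ)/def2-SVP in the gas phase and the energies are given in electronic energy, unless something else is named; a barrier is counted from the minimum at the reactant end of the path. Bond orders are Wiberg bond orders in the IAO basis. Three contacts are worth watching along the way: the two carbon-hydrogen bonds that are going, and the distance between H6 and H11. One look at the molecule takes in all three: at 1% of the stretch of the path in which the bonds change the electronic energy at B3LYP-D3(BJ)/def2-SVP in the gas phase is 21.0 kcal/mol above the minimum at the reactant end of the path, with H11-H6 at 1.63 Å (bond order 0.04), H11-C11 at 1.15 Å (0.86), C6-H6 at 1.15 Å (0.87).

Where does the top of the climb come? The transition state lies at 35% of the stretch of the path in which the bonds change. And how high is it? The climb to that summit comes out as a 46.3 kcal/mol barrier in electronic energy above the minimum at the reactant end of the path at B3LYP-D3(BJ)/def2-SVP in the gas phase. A second method gives a 49.6 kcal/mol barrier in electronic energy above the minimum at the reactant end of the path at ωB97M-V/def2-TZVP//B3LYP-D3(BJ)/def2-SVP in the gas phase. On the height, the blind forecast of 43.0 kcal/mol for the barrier in electronic energy above the minimum at the reactant end of the path at B3LYP-D3(BJ)/def2-SVP in the gas phase was 3.3 kcal/mol too low. For the location of the summit, the blind forecast that the transition state would be central holds: judged by how far the bond changes have come, the transition state is central.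

The next question for a chemist is how the two hydrogens leave their carbons. Do H11-C11 and C6-H6 go one after the other? Along the path H11-C11 and C6-H6 change together. In numbers, H11-C11 is half changed at 34% of the stretch of the path in which the bonds change, and C6-H6 is half changed at 35% of that stretch. H11-C11 and C6-H6 are about equally far along at the transition state. The new bond gets its own count: H11-H6 is half changed at 39% of the stretch of the path in which the bonds change. The blind forecast that C6-H6 would change before H11-H6 along the path stays open: the calculation does not settle it. Seen whole, the forecast that the path would run in one stage holds: the path has a single stage.

Next, go back to the same three contacts, this time beyond the summit: at 73% of the stretch of the path in which the bonds change the electronic energy at B3LYP-D3(BJ)/def2-SVP in the gas phase is 31.9 kcal/mol above the minimum at the reactant end of the path, with H11-H6 at 0.78 Å (bond order 0.86), H11-C11 at 1.90 Å (0.10), C6-H6 at 1.89 Å (0.10). At 73% of that stretch the path is not yet at its end: the energy there lies 34.5 kcal/mol above the minimum at the product end of the path. The calculation gives a reaction energy in electronic energy between the minima at the two ends of the path at B3LYP-D3(BJ)/def2-SVP in the gas phase that comes to -2.6 kcal/mol.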